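The forecaster could see the structures, the list of bonds that change and the question put to it, and it could see no number of the calculation. Its material was the reaction as drawn: `O[C@@H:9]1[C@@H:7]2C[CH2:8][C@H:5]12>>O/[CH:9]=[CH:5]\[CH:7]1C[CH2:8]1`.

Read the left side with care. C9 carries the hydroxyl group and sits in a three-membered ring with C5 and C7. C5 and C7 also belong to a four-membered ring, closed through C8 and an unlabeled methylene. On the right that skeleton has opened: the hydroxyl group stays on C9, C9 and C5 share a double bond, and C5 carries a cyclopropyl ring built from C7, C8 and the methylene. So C8-C7 forms, C9-C7 breaks, C5-C8 breaks, and C9-C5 rises to a double bond.

What has to be known? The height of the saddle, the lengths of the changing bonds there, and how far each bond has come.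

The forecaster reasoned that everything would happen in one motion, with C8 passing from C5 to C7 as C9-C7 opened. The forecaster reasoned from the cost of cleaving a cyclopropane bond in a fused bicyclic skeleton. Odd-electron character should build on C9 with the stretching of that bond, and the oxygen lone pair should stabilize it. The forecaster concluded that this help would trim the cost. The forecaster argued that trading two fused small rings for one cyclopropane and an enol would pull the saddle toward the reactant side. The need to reorganize three bonds at once should keep it from going far that way, and the forecaster judged that the saddle would be central. C8 was expected to bridge C5 and C7 at that point, with C5-C8 somewhat shorter than C8-C7.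

Energy comes next, and its terms need fixing: energies are given in electronic energy at ωB97M-V/def2-TZVP//B3LYP-D3(BJ)/def2-SVP in the gas phase, unless something else is named, and a barrier is counted from the minimum at the reactant end of the path. What separates the two ends of the path? The calculation arrives at a -4.9 kcal/mol reaction energy in electronic energy between the minima at the two ends of the path at ωB97M-V/def2-TZVP//B3LYP-D3(BJ)/def2-SVP in the gas phase. How high is the saddle between them? This step has a barrier in electronic energy above the minimum at the reactant end of the path at ωB97M-V/def2-TZVP//B3LYP-D3(BJ)/def2-SVP in the gas phase that comes to 69.3 kcal/mol. The blind forecast of 37.0 kcal/mol for the barrier in electronic energy above the minimum at the reactant end of the path at ωB97M-V/def2-TZVP//B3LYP-D3(BJ)/def2-SVP in the gas phase was 32.3 kcal/mol too low.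

Now the geometry, bond by bond. Take the bond that forms. The optimised structures have C8-C7 measuring 1.52 Å at the product end of the path and C8-C7 measuring 1.71 Å at the transition state. The forecast of 2.20 Å for C8-C7 was 0.49 Å too long.

Next comes the bond that C8 gives up. Its two geometries hold C5-C8 measuring 1.53 Å at the reactant end of the path and C5-C8 measuring 2.17 Å at the transition state. The forecast of 2.05 Å for C5-C8 was 0.12 Å too short, which counts as a hit.

That leaves C9-C7, the cyclopropane bond that breaks in this step. Its distances are C9-C7 measuring 1.49 Å at the reactant end of the path and C9-C7 measuring 1.50 Å at the transition state.

Distance is one measure. How far has each bond come by bond order? Two terms need fixing here: by bond order is meant the Wiberg bond order in the IAO basis, by charge the IAO charge, at B3LYP-D3(BJ)/def2-SVP. The three reacting bonds stand with C8-C7 with a bond order of 0.62 at the transition state, C5-C8 with a bond order of 0.34 and C9-C7 with a bond order of 0.92. Beside them stands C9-C5 with a bond order of 1.08. Of the two bonds at C8, C8-C7 stands at 64% of its change in bond order, and C5-C8 stands at 67% of its change in bond order. For the cyclopropane bond, C9-C7 stands at 5% of its change in bond order, and at the transition state, C9-C7 is less advanced than C5-C8. Over the whole step, the three forming and breaking bonds have made 45% of their change in bond order on average at the transition state, with a synchronicity of 0.56 at the transition state. And the look of the saddle as a whole? The blind forecast that the transition state would be central holds: this is a central transition state.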